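`CCC[C:10](=[O:5])[CH:2]=[C:9]=[O:4].CO[C:7]#[CH:8]`

As drawn, a propyl chain sits on the ketone carbon C10 and a methoxy group on the alkyne carbon C7, while C2 and C8 each carry one hydrogen: `CCC[C:10](=[O:5])[CH:2]=[C:9]=[O:4].CO[C:7]#[CH:8]>>CCC[c:10]1[o:5][c:7](OC)[cH:8][c:9](=[O:4])[cH:2]1`. The step drawn here, read from left to right, is a [4+2] cycloaddition of an alpha-oxoketene with an alkyne to a 4H-pyran-4-one. On the left side, the alpha-oxoketene has its ketone, C10 double-bonded to O5, joined through C2 to the ketene unit, in which C9 is double-bonded to both C2 and O4. The alkyne beside it has C7 triply bonded to C8, with C8 as the open end of the molecule. On the right side stands one molecule, a six-membered ring with one oxygen in it, and it keeps every atom of both partners. Read round from the oxygen, the ring runs O5, C7, C8, C9, C2, C10. The propyl-bearing C10 and the methoxy-bearing C7 both stand next to O5, and C9 carries O4 as a carbonyl oxygen outside the ring. Two new bonds tie the partners to each other: O5-C7 forms at the ketone oxygen, and C9-C8 forms at the ketene carbon. No bond is cut outright. O5-C10 drops to a single bond, C2-C9 drops to a single bond, and C10-C2 rises to a double bond. C7-C8 is triple on the left and double on the right. By reaction energy is meant the difference between the separate, relaxed molecules of the two sides; one set of geometries, optimised at B3LYP-D3(BJ)/def2-SVP, serves both levels; electronic energies in the gas phase are used throughout. The reaction energy of this step is -74.3 kcal/mol at B3LYP-D3(BJ)/def2-SVP, -69.3 kcal/mol at ωB97M-V/def2-TZVP; that is a shift of +5.0 kcal/mol. Among the 277 steps counted for this class, the same change of level shifts the reaction energy by +6.0 kcal/mol in the median, by +4.5 kcal/mol to +7.2 kcal/mol in eight of ten; among those counted, this step lies inside that span. With a further step of this class in hand, add 6.0 kcal/mol to its reaction energy at B3LYP-D3(BJ)/def2-SVP to estimate the one at ωB97M-V/def2-TZVP, allowing 1.5 kcal/mol, that span's farthest reach from its median; such a margin covers the move from one level to the other and says nothing of the error left at the second. Applied to this step, the rule turns -74.3 kcal/mol into -68.3 kcal/mol (plus 6.0 kcal/mol), against -69.3 kcal/mol at ωB97M-V/def2-TZVP, a gap of 1.0 kcal/mol, inside the margin.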